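`O=[C:4]=[CH:5]F.C1CCC/[CH:3]=[CH:2]/CC1`

The bonds to be made are C5-C3 and C4-C2, in the reaction `O=[C:4]=[CH:5]F.C1CCC/[CH:3]=[CH:2]/CC1>>O=[C:4]1[C@@H:5](F)[C@@H:3]2CCCCCC[C@@H:2]12`. As drawn, from left to right, this step is a [2+2] cycloaddition of a ketene with an alkene to a cyclobutanone. The ketene `O=[C:4]=[CH:5]F` has C4 as its central carbon, double-bonded to oxygen and to C5, and C5 carries one fluorine and one hydrogen. The alkene `[CH:3]1=[CH:2]/CCCCCC/1` is a ring of eight carbon atoms with one double bond. That double bond is C2-C3, drawn trans, and each of its carbons carries one hydrogen and one methylene of the ring. On the product side, `O=[C:4]1[C@@H:5](F)[C@@H:3]2CCCCCC[C@@H:2]12` is a cyclobutanone fused to a ring of eight carbon atoms. C5-C3 ties the fluorine-bearing carbon of the ketene to one alkene carbon, and C4-C2 ties the carbonyl carbon to the other. C5-C4 drops to a single bond, and C2-C3 drops to a single bond. The two rings of the product share C2-C3. C5, with its fluorine, stands between the carbonyl carbon C4 and the fusion carbon C3, while the fusion carbon C2 is bonded directly to C4. The product is drawn with a defined configuration at C5, at C3 and at C2. The two levels differ in how the energy is computed, not in the structures: the geometries are those of B3LYP-D3(BJ)/def2-SVP; each reaction energy is taken between the separate, relaxed molecules of the two sides; all energies are electronic energies in the gas phase. This step's reaction energy reads -52.3 kcal/mol at M06-2X/def2-TZVP and -54.7 kcal/mol at ωB97M-V/def2-TZVP: the reaction energy shifts by -2.4 kcal/mol. Over 85 counted steps of this class, shifts run from -3.6 kcal/mol to -2.5 kcal/mol in eight cases of ten, with a median of -2.9 kcal/mol; among those counted, this step lies over that span. With a further step of this class in hand, the estimate of the reaction energy at ωB97M-V/def2-TZVP is the value at M06-2X/def2-TZVP less 2.9 kcal/mol, allowing 0.7 kcal/mol (how far that span reaches from its median); the margin tells how well the one level can stand in for the other in this class, not how accurate either is. This step by the rule: -52.3 kcal/mol less 2.9 kcal/mol comes to -55.2 kcal/mol, against -54.7 kcal/mol at ωB97M-V/def2-TZVP, a gap of 0.5 kcal/mol, inside the margin; a step beyond the span's end nearer the median can still lie inside the margin, which is the span's longer side.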